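What could the forecaster see? Two drawn molecules, the list of bonds that change, the level and the medium. No number of the calculation. I start from the same place.

The reaction is `CNC[C:3](C)=[O:9].C[CH3:1]>>CNC[C:3](C)([OH:9])[CH2:1]C`. Partner A is `C[CH3:1]`, which bears C1 and H1, and partner B is `CNC[C:3](C)=[O:9]`, which bears C3 and O9. I read the bonds off the drawing. C3-C1 forms. O9-H1 forms. C1-H1 breaks. C3-O9 drops to a single bond. The four reacting atoms close a ring of four at the transition state. C3 carries a methyl group and a methylene group that leads on to the amine nitrogen. C1 carries a methyl group and its hydrogens.

Now the reasoning of the forecaster. The forecaster pictured a four-centre addition with nothing to catalyse it. It reasoned that the forming and breaking bonds could not all overlap well at once in so tight a ring, so the barrier should be very large. The forecaster judged that the two alkyl-type groups on the carbonyl carbon would push the barrier up. The forecaster thought that the amine would not reach the reacting atoms. The forecaster argued that the bond from the primary carbon to its hydrogen should be strong and unactivated. It reasoned that the neighbouring methyl group would give hardly any help. From this the forecaster concluded that the hydrogen should be on its way to oxygen before the two carbons could bind. The forecaster expected the bond to hydrogen to be much stretched at the saddle point, and it expected the new bond between the carbons to be still long but clearly forming. The forecaster expected a late transition state.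

I go to the geometry. The optimised saddle point has C3-C1 at 2.04 Å at the transition state. The forecast of 2.05 Å for C3-C1 came out 0.01 Å too long, which counts as a hit. Next the bond that breaks. The path starts with C1-H1 at 1.10 Å at the reactant end of the path. At the top I find C1-H1 at 1.39 Å at the transition state. On that length, the forecast of 1.50 Å for C1-H1 came out 0.11 Å too long, which counts as a hit. The third side of the ring is the oxygen side, with O9-H1 at 1.31 Å.

How far have the bonds come? A convention is needed here: charges are IAO charges and bond orders are Wiberg bond orders in the IAO basis, at B3LYP-D3(BJ)/def2-SVP. C1-H1 has covered 71% of the way to its product bond order at the transition state. C3-C1 has covered 44% of the way to its product bond order. O9-H1 has covered 31% of the way to its product bond order. Over all three, the three forming and breaking bonds have made 48% of their change in bond order on average. Where does that place the saddle point? The blind forecast that the transition state would be late does not hold: the saddle point is central.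

Now the height. The convention for energies: what follows is electronic energy at ωB97M-V/def2-TZVP on geometries from B3LYP-D3(BJ)/def2-SVP in the gas phase wherever nothing else is named, with each barrier counted from the complex of the two partners. I take the cost apart: the 34.9 kcal/mol of electronic energy to distort partner A, the 23.8 kcal/mol of electronic energy to distort partner B and the electronic interaction energy of 17.8 kcal/mol between them add up to the barrier of 76.5 kcal/mol in electronic energy above the separated molecules at B3LYP-D3(BJ)/def2-SVP in the gas phase. Then the number I was working toward. The calculation finds a barrier in electronic energy above the complex of the two partners at ωB97M-V/def2-TZVP//B3LYP-D3(BJ)/def2-SVP in the gas phase that comes to 80.2 kcal/mol. As to the barrier, the blind forecast of 80.0 kcal/mol for the barrier in electronic energy above the complex of the two partners at ωB97M-V/def2-TZVP//B3LYP-D3(BJ)/def2-SVP in the gas phase came out 0.2 kcal/mol too low, which counts as a hit.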